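`C[C@H](CC#N)[c:4]1[n:5][s:2][c:1](=O)[o:7]1>>C[C@H](CC#N)[C:4]#[N+:5][S-:2].O=[C:1]=[O:7]`

`COC(OC)[C@H](C)[c:4]1[n:5][s:2][c:1](=O)[o:7]1>>COC(OC)[C@H](C)[C:4]#[N+:5][S-:2].O=[C:1]=[O:7]`

One class holds both reactions shown: taken from left to right as drawn, either one is a loss of carbon dioxide from a 1,3,4-oxathiazol-2-one to a nitrile sulfide.

The cyanomethyl member and the dimethoxymethyl member have the same five-membered ring on the left-hand side, in one molecule each. Its atoms run C4, N5, S2, C1, O7 and back to C4, with a carbonyl oxygen on C1 outside the ring. The right-hand side of each reaction holds two molecules. One is carbon dioxide, made up of C1, O7 and the carbonyl oxygen. The other is the open chain of C4, N5 and S2, with a positive formal charge on N5 and a negative one on S2. Two ring bonds are gone, C4-O7 and S2-C1. No pair of atoms is bonded on the right-hand side that was unbonded on the left. C1-O7 rises to a double bond, and C4-N5 is drawn as a triple bond on the right-hand side. The one group that is changed is attached to a carbon bonded to C4: a cyanomethyl group in the cyanomethyl member, a dimethoxymethyl group in the dimethoxymethyl member. It stands on no atom whose bonds change and next to none: one carbon separates it from C4, on the left-hand side and on the right-hand side alike. Carbon dioxide holds no part of it.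

Right-hand side less left-hand side, taken between the separate, relaxed molecules of the two sides: that is either member's reaction energy; the structures of reactants and products were optimised once, in the gas phase, and both media use them; neither the kind of energy nor the level changes: each number is an electronic reaction energy at B3LYP-D3(BJ)/def2-SVP; lower means further towards the negative; at 1.0 kcal/mol or less apart, two reaction energies are too close to call.

The cyanomethyl member's reaction energy in the gas phase amounts to 17.3 kcal/mol, the dimethoxymethyl member's to 15.2 kcal/mol; the two differ by 2.1 kcal/mol, with the dimethoxymethyl member the lower.

The cyanomethyl member has a reaction energy of 14.0 kcal/mol in a conductor-like polarizable continuum model of acetonitrile, the dimethoxymethyl member one of 13.0 kcal/mol: too close to call, the difference being 1.0 kcal/mol.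

The dimethoxymethyl member's reaction energy less the cyanomethyl member's equals the energy of an exchange on paper, in which the dimethoxymethyl member's reaction runs forwards and the cyanomethyl member's backwards.

The step from the gas phase to the conductor-like model of acetonitrile changes the reaction energy of the cyanomethyl member by -3.3 kcal/mol and that of the dimethoxymethyl member by -2.2 kcal/mol: the difference goes from -2.1 kcal/mol to -1.0 kcal/mol, a change of 1.1 kcal/mol.

Within the class (189 counted pairs from 157 reactions), this change of medium shifts a reaction energy by 2.4 kcal/mol and the difference within a pair by 0.3 kcal/mol, median sizes; in eight pairs out of ten the difference changes by at most 0.8 kcal/mol; ranking is possible in the gas phase for 50 pairs: in the conductor-like model of acetonitrile the ranking comes out the same in 33, opposite in none, too close to call in 17; this pair was itself counted for the class.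

Given a further pair from this class, estimate the difference in the conductor-like model of acetonitrile by the one in the gas phase; eight times out of ten the two lie within 0.8 kcal/mol; the lower member stays the lower in 33 of 50 pairs that can be ranked; a difference changes by 0.3 kcal/mol in the median, a reaction energy on its own shifts by 2.4 kcal/mol: at least twice as much; the accuracy of the continuum model is not what these counts test.

Carried over unchanged, this pair's difference would be off by 1.1 kcal/mol, outside the 0.8 kcal/mol allowed; the ranking that can be given in the gas phase, with the dimethoxymethyl member lower, is too close to call in the conductor-like model of acetonitrile.

How often such an estimate holds was counted on some computed cases of the class; for further cases it may hold less often.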